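In the reactant `CC(=O)O[C:6]1=[CH:7][CH2:4][C:1](=O)[O:9][C@@H:8]1C`, an acetoxy group sits on C6 and a methyl group on C8, and these two ring carbons are directly bonded, each with a substituent of its own. C6 also carries the double bond to C7, which bears one hydrogen. Next along the ring comes C4, a methylene carbon, and then C1, the ring's carbonyl carbon. C1 is tied to the ring oxygen O9, and O9 closes back to C8, which holds one hydrogen besides its methyl group. The ring has six members, one of them oxygen.

The whole step as drawn is `CC(=O)O[C:6]1=[CH:7][CH2:4][C:1](=O)[O:9][C@@H:8]1C>>CC(=O)O/[C:6]([CH:7]=[CH2:4])=[CH:8]\C.O=[C:1]=[O:9]`. The step drawn here, read from left to right, is a retro-hetero-Diels-Alder loss of carbon dioxide from a 3,6-dihydro-2-pyranone to a diene.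

Reading across the arrow, two bonds break, C4-C1 and C8-O9, and no new bond joins two atoms that were apart. C1 leaves with O9 and its carbonyl oxygen as carbon dioxide, `O=[C:1]=[O:9]`, and O9-C1 rises to a double bond. C4-C7 rises to a double bond, C6-C8 rises to a double bond, and C7-C6 drops to a single bond. The atoms C4, C7, C6 and C8, in that sequence, form the chain of the diene `[CH2:4]=[CH:7]/[C:6](=[CH:8]/C)OC(C)=O`. The acetoxy group stays on C6 and the methyl group on C8. C4 keeps its two hydrogens, C7 and C8 keep one each, and no hydrogen moves in this step.

The drawing leaves several things open. Where on the path does the transition state lie? How high is the barrier of the step? Do the bonds change in a single stage? And do C4-C1 and C8-O9 change together, or one after the other?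

To follow these questions, each point of the path needs its energy and, for each breaking bond, a distance and a bond order. What follows is electronic energy at B3LYP-D3(BJ)/def2-SVP in the gas phase wherever nothing else is named, with each barrier counted from the minimum at the reactant end of the path. The bond orders are of Wiberg's kind, in the IAO basis.

The atoms to look at are those of the two ring bonds that go: the methylene carbon with the carbonyl carbon, and the ring oxygen with the carbon that bears the methyl group. At 50% of the stretch of the path in which the bonds change the electronic energy at B3LYP-D3(BJ)/def2-SVP in the gas phase is 35.8 kcal/mol above the minimum at the reactant end of the path, with C4-C1 at 1.72 Å (bond order 0.68), C8-O9 at 2.19 Å (0.31).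

The next place to look is the top of the energy profile. The transition state comes at 54% of the stretch of the path in which the bonds change, and judged by how far the bond changes have come, the transition state is central. The climb to that saddle point comes out as a barrier of 36.1 kcal/mol in electronic energy above the minimum at the reactant end of the path at B3LYP-D3(BJ)/def2-SVP in the gas phase. Beside it stands a barrier of 42.1 kcal/mol in electronic energy above the minimum at the reactant end of the path at ωB97M-V/def2-TZVP//B3LYP-D3(BJ)/def2-SVP in the gas phase.

What of the sequence of the bond changes? Along the path the bonds change in one stage. Along the path C4-C1 lags behind C8-O9. In numbers, C8-O9 is half changed at 40% of the stretch of the path in which the bonds change, and C4-C1 is half changed at 62% of that stretch.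

Past the saddle point, the same two pairs of atoms are the ones to read. At 75% of the stretch of the path in which the bonds change the electronic energy at B3LYP-D3(BJ)/def2-SVP in the gas phase is 29.8 kcal/mol above the minimum at the reactant end of the path, with C4-C1 at 2.06 Å (bond order 0.28), C8-O9 at 2.36 Å (0.08). The point at 75% of that stretch is not the path's end: its energy stands 29.7 kcal/mol above the minimum at the product end of the path. The step as a whole carries a reaction energy of 0.1 kcal/mol in electronic energy between the minima at the two ends of the path at B3LYP-D3(BJ)/def2-SVP in the gas phase.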